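`C[Si](C)(C)C[n:1]1[n:5][c:2](C)[o:7][c:4]1=O`

What does one group on N1 change in the transition state of this ring?

Start with the structures. The (trimethylsilyl)methyl member reacts as drawn in `C[Si](C)(C)C[n:1]1[n:5][c:2](C)[o:7][c:4]1=O>>C[Si](C)(C)C[N-:1][N+:5]#[C:2]C.O=[C:4]=[O:7]`. The (methoxycarbonyl)methyl member starts from `COC(=O)C[n:1]1[n:5][c:2](C)[o:7][c:4]1=O` and has the same ring. Read the drawing. Two ring bonds break, C2-O7 and N1-C4. Carbon dioxide leaves with C4 and O7, and C4-O7 rises to a double bond. What stays behind is an open chain running from C2 through N5 to N1, in which C2-N5 rises to a triple bond, with a formal plus charge on N5 and a formal minus charge on N1.

Both members share the ring, the methyl group on C2 and the oxygen on C4. The one thing that differs is the group on N1. That group sits directly on an atom that loses a bond, and the same atom ends up with the formal minus charge.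

A careful reader wants three things settled. Does the swap move the barrier at all? Which breaking bond has come further at the transition state, and does the answer differ between the members? And where does the step end?

Energies need their terms stated: the level is ωB97M-V/def2-TZVP//B3LYP-D3(BJ)/def2-SVP in the gas phase and the energies are given in electronic energy, unless something else is named; a barrier is counted from the reactant at its lowest located minimum. The size of the effect is the opening matter, and the calculation supplies it: from the (trimethylsilyl)methyl member to the (methoxycarbonyl)methyl member the barrier in electronic energy above the reactant at its lowest located minimum at ωB97M-V/def2-TZVP//B3LYP-D3(BJ)/def2-SVP in the gas phase goes down by 2.9 kcal/mol, from 60.7 kcal/mol to 57.8 kcal/mol.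

That is a height. What has happened to the bonds at that point? Bond progress needs its terms too: bond orders are Wiberg bond orders in the IAO basis, at B3LYP-D3(BJ)/def2-SVP. The group sits on N1. The bond to ask about is N1-C4, then C2-O7. How does N1-C4 stand against C2-O7 in each member? For the silicon-bearing group, C2-O7 is further along than N1-C4 at the transition state of the (trimethylsilyl)methyl member. Turning to the ester group, C2-O7 is further along than N1-C4 at the transition state of the (methoxycarbonyl)methyl member.

Do the amounts of change differ between the two? The two members are about the same in the mean share of their change in bond order that the two breaking bonds have made, the share of its change in bond order that C2-O7 has made, the share of its change in bond order that N1-C4 has made and the synchronicity, all at the transition state.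

Where on the path do the saddle points stand? Here the transition state is late in both members.

The end of the step remains, with the chain and carbon dioxide apart from each other. For those separated products, the reaction energy in electronic energy between the separate, relaxed molecules of the two sides at ωB97M-V/def2-TZVP//B3LYP-D3(BJ)/def2-SVP in the gas phase for the (trimethylsilyl)methyl member, 54.5 kcal/mol, is higher than that for the (methoxycarbonyl)methyl member, 52.2 kcal/mol.

One check is left for a sceptic: what do the barriers look like with the method that produced the geometries? In the calculation, the barrier in electronic energy above the reactant at its lowest located minimum at B3LYP-D3(BJ)/def2-SVP in the gas phase for the (methoxycarbonyl)methyl member, 53.3 kcal/mol, is lower than that for the (trimethylsilyl)methyl member, 55.0 kcal/mol.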